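`CO[CH:9]([CH:1]=O)[CH2:4][NH:5]N`

The ring in which the bonds change has four atoms at the saddle point, C1, C9, C4 and N5, and the reaction as drawn is `CO[CH:9]([CH:1]=O)[CH2:4][NH:5]N>>CO[CH:9]=[CH2:4].N[NH:5][CH:1]=O`. The bonds that change in this step: a carbon-nitrogen bond forms, a carbon-carbon bond breaks, a carbon-nitrogen bond breaks and a carbon-carbon single bond becomes a double bond; the members of its class, steps that start from one molecule, drawn from two public data sets and recomputed here, share this pattern. The class takes in which changing bonds share an atom and leaves out all else in a structure; in size the members go up to 10 non-hydrogen atoms.

What is the starting molecule? It is a single open chain, an aldehyde with a methoxy group and a hydrazine end, with no ring as drawn. C9 is its branching carbon: it bears one hydrogen and a methoxy group, and it is bonded to C1 and to C4. C1 is the aldehyde carbon, with one hydrogen and a doubly bonded oxygen. C4 is a methylene carbon joined to N5. N5 bears one hydrogen and the terminal amino group.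

Which bonds change between these atoms? In the reactant, C1 and N5 are three bonds apart, linked through C9 and C4. C9-C1 breaks and C4-N5 breaks. N5-C1 is the new bond, and C9-C4 rises to a double bond.

What comes out of the step? Two molecules stand on the product side. In `[CH2:4]=[CH:9]OC`, methyl vinyl ether, C9 bears the methoxy group and one hydrogen, and C4 is a terminal methylene carbon. In `N[NH:5][CH:1]=O`, formic hydrazide, C1 bears its oxygen, its hydrogen and N5, and N5 bears one hydrogen and the amino group.

Both barriers count from the minimum at the reactant end of the path, at B3LYP-D3(BJ)/def2-SVP, with geometries and harmonic frequencies of that level, as an ideal gas at 298.15 K and 1 atm; in this class one molecule passes through the saddle point. Zero-point energy, thermal enthalpy and entropy all change on the way up; the first two changes, and minus the temperature times the third, make the electronic barrier a free energy of activation. This step's barrier goes from 56.1 kcal/mol in electronic energy to 54.8 kcal/mol in free energy: by -1.3 kcal/mol. 387 steps counted for the class: a median correction of -1.9 kcal/mol, four in five between -3.4 kcal/mol and -0.8 kcal/mol; this step's correction lies inside that range. An estimate for a further step of the class: its electronic barrier with 1.9 kcal/mol taken off, give or take 1.5 kcal/mol; at least four counted steps in five bear that out. For this step the median correction gives 54.2 kcal/mol, the computed barrier 54.8 kcal/mol: a gap of 0.6 kcal/mol, inside the margin.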